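Start with what you can read straight off the drawing: `COC[C:2]#[N+:4][S-:5].C1COC([C:8]#[N:3])O1>>COC[c:2]1[n:4][s:5][c:8](C2OCCO2)[n:3]1`. Partner A is `COC[C:2]#[N+:4][S-:5]`, which bears C2, N4 and S5, and partner B is `[N:3]#[C:8]C1OCCO1`, which bears N3 and C8. Look at partner A. C2 carries a methylene group with a methoxy group on it, and N4 stands between C2 and S5, with the formal positive charge on N4 and the formal negative charge on S5. Now partner B. C8 is the carbon of the cyano group, and its neighbour is a ring carbon bonded to two oxygens. That ring has five atoms and stays as drawn on the product side.

The step drawn here, read from left to right, is a 1,3-dipolar cycloaddition of a nitrile sulfide to a cyano group.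

What must change? Two bonds form, C2-N3 and S5-C8. The product has a new ring of five atoms, made of two carbons, two nitrogens and a sulfur. That leaves you with some questions. How far apart are the reacting ends at the saddle point? How much of each new bond exists there? Which partner gives electrons, what does the bending cost, and how high is the climb?

Go to the transition state. The optimised structure has C2-N3 at 2.18 Å and S5-C8 at 2.53 Å at the transition state. The product ring has C2-N3 measuring 1.38 Å at the product end of the path and S5-C8 measuring 1.74 Å.

How much bond is there at the saddle point? Charges are IAO charges and bond orders are Wiberg bond orders in the IAO basis, at B3LYP-D3(BJ)/def2-SVP. The bond order of C2-N3 at the transition state, 0.24, and that of S5-C8, 0.27, are about the same. C2-N3 has covered 19% of the way to its product bond order at the transition state, and S5-C8 has covered 23% of the way to its product bond order. And the two triple bonds of the drawing? The same structure has a bond order of 2.27 for C2-N4 and a bond order of 2.60 for N3-C8. Where does that place the structure between the two ends? The two forming bonds have made 21% of their change in bond order on average, and the saddle point is early. Is there an intermediate to worry about? The path has a single stage.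

Which partner gives electrons? Partner A has given up 0.12 e of charge at the transition state, and partner B has taken up 0.12 e of charge at the transition state. Now the frontier orbitals: the gap from the HOMO of partner B to the LUMO of partner A at B3LYP-D3(BJ)/def2-SVP, 7.3 eV, is larger than the gap from the HOMO of partner A to the LUMO of partner B at B3LYP-D3(BJ)/def2-SVP, 6.1 eV.

What does it cost to bend each partner into shape? For the energies from here on, what follows is electronic energy at ωB97M-V/def2-TZVP on geometries from B3LYP-D3(BJ)/def2-SVP in the gas phase, with each barrier counted from the separated molecules, wherever nothing else is named. The electronic distortion energy of partner B at B3LYP-D3(BJ)/def2-SVP in the gas phase, 6.5 kcal/mol, is smaller than that of partner A, 14.5 kcal/mol. The other term is an electronic interaction energy of -20.8 kcal/mol between the two distorted partners at the transition state at B3LYP-D3(BJ)/def2-SVP in the gas phase.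

How high is the climb, then? The calculation gives a 3.7 kcal/mol barrier at ωB97M-V/def2-TZVP//B3LYP-D3(BJ)/def2-SVP in the gas phase, in electronic energy, above the separated molecules. And where does the step end? It ends with a reaction energy of -60.5 kcal/mol at ωB97M-V/def2-TZVP//B3LYP-D3(BJ)/def2-SVP in the gas phase, in electronic energy, between the separate, relaxed molecules of the two sides.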